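`C=[C:2]1[CH2:7][N:8]=[N:3][C:5]1(C)O`

Let's start with what you can read off the drawing. The reactant is a five-membered ring with two neighbouring nitrogens in it. Go round it atom by atom. C5 carries a methyl group and a hydroxyl group, and it is joined to N3 on one side and to C2 on the other. C2 carries a methylene group outside the ring. C7 is the ring methylene between C2 and N8. N3 and N8 are linked by the ring's nitrogen-nitrogen double bond. Here is the reaction as drawn: `C=[C:2]1[CH2:7][N:8]=[N:3][C:5]1(C)O>>C[C:5](O)=[N+:3]=[N-:8].C=[C:2]=[CH2:7]`.

What do you see when you lay the two sides against each other? One ring has become two open molecules, so two ring bonds have to break: C7-N8 and C5-C2. On the right, C5 still holds its methyl and hydroxyl groups, and the two nitrogens now form a chain on it, with a formal charge on each. C5-N3 rises to a double bond. C7-C2 rises to a double bond as well, and C2 ends up in the middle of a chain of three carbons, with a double bond to each neighbour.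

One note before we walk the path: the level is B3LYP-D3(BJ)/def2-SVP in the gas phase and the energies are given in electronic energy, unless something else is named; a barrier is counted from the minimum at the reactant end of the path. The bond orders are of Wiberg's kind, in the IAO basis.

Do these four bonds change in a single stretch or in separate stages? Along the path the bonds change in one stage.

Now keep your eye on C7-N8 and C5-C2: 51% into the stretch of the path in which the bonds change, the electronic energy at B3LYP-D3(BJ)/def2-SVP in the gas phase stands at 50.5 kcal/mol above the minimum at the reactant end of the path; C7-N8 is 2.26 Å long (bond order 0.46), C5-C2 is 2.05 Å long (0.53).

Where does the transition state lie? The transition state comes at 73% of the stretch of the path in which the bonds change, and judged by how far the bond changes have come, the transition state is late.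

How high is that saddle point? The calculation gives a 56.9 kcal/mol barrier in electronic energy above the minimum at the reactant end of the path at B3LYP-D3(BJ)/def2-SVP in the gas phase. Beside it stands a 66.8 kcal/mol barrier in electronic energy above the minimum at the reactant end of the path at ωB97M-V/def2-TZVP//B3LYP-D3(BJ)/def2-SVP in the gas phase.

And which of the two breaking bonds has come further at that saddle point? C7-N8 and C5-C2 are about equally far along at the transition state.

Now look once more at C7-N8 and C5-C2: 99% into the stretch of the path in which the bonds change, the electronic energy at B3LYP-D3(BJ)/def2-SVP in the gas phase stands at 52.8 kcal/mol above the minimum at the reactant end of the path; C7-N8 is 2.68 Å long (bond order 0.06), C5-C2 is 2.71 Å long (0.06). At 99% of that stretch the path is not yet at its end: the energy there lies 7.6 kcal/mol above the minimum at the product end of the path. The step has a reaction energy of 45.2 kcal/mol in electronic energy between the minima at the two ends of the path at B3LYP-D3(BJ)/def2-SVP in the gas phase.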